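Two groups stand on the six-membered ring of the reactant, an azide group and a methoxy group, and one atom of that ring is nitrogen. Labelled, the step is `COc1cc[c:1]([N:2]=[N+:6]=[N-:8])[n:4]c1>>COc1cc[c:1]2[n:2][n:6][n:8][n:4]2c1`. The step drawn here, read from left to right, is an azide-tetrazole ring closure. The azide group is bound through N2 to C1, and the ring nitrogen N4 is bonded to the same carbon, so N2 and N4 are both direct neighbours of C1. The azide chain runs from N2 through N6 to N8. As drawn, N6 carries a formal positive charge and N8 a formal negative charge, and N8 has no bond to the ring. The methoxy group stands on the ring carbon para to C1, and one ring carbon bearing a hydrogen lies between that carbon and N4. It is therefore bonded to neither C1 nor N4.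

Comparing the two sides of the drawing, N4-N8 forms. It is the one new bond, and no bond breaks. The product has a five-membered ring fused to the six-membered ring. The new ring holds four nitrogen atoms and one carbon atom, the two rings share one carbon-nitrogen bond, and the product as drawn carries no formal charges. C1-N2 is drawn as a single bond in the reactant and N6-N8 as a double bond; in the product both are bonds of the new ring.

The drawing leaves several things open. How high is the barrier to this closure? Where along the path does the transition state lie? Does the path pass through an intermediate, or does it run in one stage? And how does the product end stand against the reactant end?

For the numbers that come next, what follows is electronic energy at B3LYP-D3(BJ)/def2-SVP in the gas phase wherever nothing else is named, with each barrier counted from the minimum at the reactant end of the path. By bond order is meant the Wiberg bond order in the IAO basis, by charge the IAO charge. The place to watch along the path is the gap between N4 and N8, the two atoms of the new bond. 2% into the stretch of the path in which the bonds change, the electronic energy at B3LYP-D3(BJ)/def2-SVP in the gas phase stands at 14.4 kcal/mol above the minimum at the reactant end of the path; N4-N8 is 2.44 Å long (bond order 0.09).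

The next thing to look at is the saddle point between the two ends of the path. The transition state lies at 48% of the stretch of the path in which the bonds change, and judged by how far the bond changes have come, the transition state is early. The climb to it comes out as a barrier of 20.8 kcal/mol in electronic energy above the minimum at the reactant end of the path at B3LYP-D3(BJ)/def2-SVP in the gas phase, with a barrier of 20.1 kcal/mol in electronic energy above the minimum at the reactant end of the path at ωB97M-V/def2-TZVP//B3LYP-D3(BJ)/def2-SVP in the gas phase beside it. As for the shape of the profile, the path runs in one stage.

The new bond itself remains to be placed on this stretch. For the ring closure, N4-N8 reaches half of its change at 60% of the stretch of the path in which the bonds change. Beyond the saddle point, the atoms to look at are again N4 and N8. 75% into the stretch of the path in which the bonds change, the electronic energy at B3LYP-D3(BJ)/def2-SVP in the gas phase stands at 16.4 kcal/mol above the minimum at the reactant end of the path; N4-N8 is 1.68 Å long (bond order 0.81). The point at 75% of that stretch is not the path's end: its energy stands 15.5 kcal/mol above the minimum at the product end of the path. The step has a reaction energy of 0.9 kcal/mol in electronic energy between the minima at the two ends of the path at B3LYP-D3(BJ)/def2-SVP in the gas phase. B3LYP-D3(BJ)/def2-SVP puts this step's reaction energy too high: on the same geometries ωB97M-V/def2-TZVP gives -5.2 kcal/mol. In electronic energy the step is therefore downhill, not uphill.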